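`[CH:6]#[N+:1][NH-:7].CC(=O)N(C)[CH:9]=[CH2:4]`

Notes to self on this cycloaddition. Bonds to make: C6-C9 forms and N7-C4 forms. Nothing breaks outright as drawn. Written with labels, the whole thing is `[CH:6]#[N+:1][NH-:7].CC(=O)N(C)[CH:9]=[CH2:4]>>CC(=O)N(C)[C@H:9]1[CH:6]=[N:1][NH:7][CH2:4]1`.

Who is who: `[CH:6]#[N+:1][NH-:7]` carries the three reacting atoms C6, N1 and N7 in a row, with the formal plus on N1 and the formal minus on N7. The alkene `CC(=O)N(C)[CH:9]=[CH2:4]` brings C9 and C4; C9 is the carbon that bears the amide nitrogen, and C4 is the methylene end. So the carbon terminus C6 joins the substituted carbon, and the nitrogen terminus N7 joins the methylene end. In the drawings C6-N1 drops to a double bond, and C9-C4 drops to a single bond. The product `CC(=O)N(C)[C@H:9]1[CH:6]=[N:1][NH:7][CH2:4]1` has a five-membered ring, with C9 as a stereocentre.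

At the saddle point the reacting atoms form a ring of five atoms.

Open questions for these notes: how high is the barrier, what is the reaction energy, and by how much does each number differ when the level named beside it is another one?

Convention before any energy: what follows is electronic energy at B3LYP-D3(BJ)/def2-SVP in the gas phase wherever nothing else is named, with each barrier counted from the separated molecules. For the geometry's own level, the optimised structures give a barrier of 8.4 kcal/mol in electronic energy above the separated molecules at B3LYP-D3(BJ)/def2-SVP in the gas phase. The reaction energy there comes out as a -57.5 kcal/mol reaction energy in electronic energy between the separate, relaxed molecules of the two sides at B3LYP-D3(BJ)/def2-SVP in the gas phase.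

Every other level is a single point on these structures. I take them by name, beginning with the same functional name in another basis set. That calculation has a barrier of 6.9 kcal/mol in electronic energy above the separated molecules at B3LYP-D3(BJ)/6-31G(d)//B3LYP-D3(BJ)/def2-SVP in the gas phase. As for the shift, set against B3LYP-D3(BJ)/def2-SVP, B3LYP-D3(BJ)/6-31G(d)//B3LYP-D3(BJ)/def2-SVP lowers the barrier, counted from the separated molecules, by 1.5 kcal/mol, both in electronic energy in the gas phase. Its companion number is a -59.9 kcal/mol reaction energy in electronic energy between the separate, relaxed molecules of the two sides at B3LYP-D3(BJ)/6-31G(d)//B3LYP-D3(BJ)/def2-SVP in the gas phase.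

Next comes the level whose name lacks the dispersion label, with a barrier of 13.3 kcal/mol in electronic energy above the separated molecules at B3LYP/6-31G(d)//B3LYP-D3(BJ)/def2-SVP in the gas phase. Set against B3LYP-D3(BJ)/def2-SVP, B3LYP/6-31G(d)//B3LYP-D3(BJ)/def2-SVP raises the barrier, counted from the separated molecules, by 4.9 kcal/mol, both in electronic energy in the gas phase. For the two sides of the step I note a -54.1 kcal/mol reaction energy in electronic energy between the separate, relaxed molecules of the two sides at B3LYP/6-31G(d)//B3LYP-D3(BJ)/def2-SVP in the gas phase.

Then the two levels that share the triple-zeta basis name. One of them yields a barrier of 10.8 kcal/mol in electronic energy above the separated molecules at M06-2X/6-311+G(d,p)//B3LYP-D3(BJ)/def2-SVP in the gas phase, along with a -62.8 kcal/mol reaction energy in electronic energy between the separate, relaxed molecules of the two sides at M06-2X/6-311+G(d,p)//B3LYP-D3(BJ)/def2-SVP in the gas phase. Set against B3LYP-D3(BJ)/def2-SVP, M06-2X/6-311+G(d,p)//B3LYP-D3(BJ)/def2-SVP raises the barrier, counted from the separated molecules, by 2.4 kcal/mol, both in electronic energy in the gas phase. The other one has a barrier of 11.5 kcal/mol in electronic energy above the separated molecules at ωB97X-D/6-311+G(d,p)//B3LYP-D3(BJ)/def2-SVP in the gas phase, along with a -63.5 kcal/mol reaction energy in electronic energy between the separate, relaxed molecules of the two sides at ωB97X-D/6-311+G(d,p)//B3LYP-D3(BJ)/def2-SVP in the gas phase. Set against B3LYP-D3(BJ)/def2-SVP, ωB97X-D/6-311+G(d,p)//B3LYP-D3(BJ)/def2-SVP raises the barrier, counted from the separated molecules, by 3.1 kcal/mol, both in electronic energy in the gas phase.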